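We begin with what the forecaster could see: the drawn structures and the bonds that change. No number of the calculation reached it. Here is the step on our board: `c1(cccc(c1)COc1cnc(c[c:6]1[Cl:8])-c1nnco1)Cl.c1c[n-:3]cc1>>c1ccc(cc1Cl)COc1[c:6](-[n:3]2cccc2)cc(nc1)-c1nnco1.[Cl-:8]`. The change drawn is an attack by an anionic nucleophile at a halogen-bearing aromatic carbon. On the left, N3 of the pyrrolide carries the negative charge and C6 of the substrate carries Cl8. On the right, C6 is bonded to N3 and chloride stands apart. C6-N3 forms and C6-Cl8 breaks.

Now let us follow the forecaster's thinking. The forecaster reasoned that C6 lay para to the ring nitrogen and that charge arriving at C6 could spread onto that nitrogen. The oxadiazole ring should add a further pull, and the neighbouring alkoxy group should work against the attack. The forecaster judged the pyrrolide a moderate nucleophile because its own ring should hold the charge. It expected only moderate activation of the ring and a good leaving group in chloride. The forecaster reasoned that weak contacts from the anion to ring and methylene hydrogens would be lost in part at the saddle point, and that this loss would raise the barrier. It expected one concerted step, with chloride departure underway at the saddle point and the forming bond long against its final value. The forecaster inferred from this a figure for the barrier and a length for each changing bond.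

We turn to the calculation. For everything below, gas-phase electronic energy is meant, measured from the two partners' complex. The origin of the structures and energies is OrbMol v2 (a neural network potential). On the board we now write a barrier of 12.5 kcal/mol. The blind forecast of 16.0 kcal/mol for the barrier lay 3.5 kcal/mol too high. For the step as a whole we note a reaction energy of -30.2 kcal/mol, between the minima at either end, where the products lie together as one complex. Just one starting conformer and arrangement of the partners was followed.

Next we look at the two bonds. For these, the charges and the Wiberg bond orders were taken from GFN2-xTB. Consider the new bond between C6 and N3. In the product we find C6-N3 measuring 1.42 Å at the path's end. The saddle point has C6-N3 with a bond order of 0.40 at the saddle point and C6-N3 measuring 2.00 Å at the transition state. The forecast of 1.85 Å for C6-N3 lay 0.15 Å too short. Now we look at the bond to chlorine. In the reactant we read C6-Cl8 measuring 1.72 Å at the reactant end of the path. The computed saddle point shows C6-Cl8 with a bond order of 0.93 at the transition state and C6-Cl8 measuring 1.76 Å in the transition state. The forecast of 2.05 Å for C6-Cl8 ended up 0.29 Å too long. The potential was built to copy ωB97M-V in def2-TZVPD. To match DFT on steps of this kind, the energy of the saddle point was lowered by three tenths of a kcal/mol.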